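A: The bonds to be made and broken stand in this one line: `C[N+:4](C)([O-:5])[CH2:6][CH2:9]C=O>>C[N:4](C)[OH:5].O=C[CH:9]=[CH2:6]`. H9-O5 forms, H9-C9 breaks, C6-N4 breaks, and C9-C6 rises to a double bond.

B: Start with the reactant. What does each labelled atom carry?

A: In `C[N+:4](C)([O-:5])[CH2:6][CH2:9]C=O`, N4 bears two methyl groups, O5 and C6, with a formal plus charge on N4 and a formal minus charge on O5. C6 is the methylene end of the chain. C9 is bound to C6, to H9, to a second hydrogen and to the aldehyde carbon.

B: Where does H9 have to come from, then, and does it need a partner molecule?

A: It starts on C9 and ends on O5. As drawn, O5 and C9 belong to the same molecule, linked through N4 and C6, so no second reactant is needed.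

B: What remains at the nitrogen end?

A: The C6-N4 bond breaks, so N4 ends with its two methyl groups and O5, and the former H9 stands on O5. That is `CN(C)O`, with no formal charge on either atom.

B: And the carbon chain?

A: C6 and C9 stay joined, and C9-C6 rises to a double bond. C6 keeps both its hydrogens, C9 keeps its second hydrogen, and no bond of the aldehyde group stands among those that change. The fragment is `C=CC=O`. One molecule goes in and two come out.

B: What shape does the saddle point between them have, and how high is it?

A: At the saddle point the aldehyde carbonyl group lies s-cis to the forming C9-C6 double bond. Each number in a solvent rests on single points at the gas-phase geometries, in electronic energy at B3LYP-D3(BJ)/def2-SVP, and is set against the gas phase; the barrier is counted from the minimum at the reactant end of the path; up to 0.5 kcal/mol counts as about the same. The calculation gives the step a barrier of 6.1 kcal/mol in the gas phase.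

B: In the conductor-like model acetonitrile raises the barrier by 2.2 kcal/mol and toluene raises it by 1.3 kcal/mol.

A: In SMD acetonitrile raises the barrier by 1.1 kcal/mol and toluene raises it by 0.5 kcal/mol: the second counts as about the same as in the gas phase.

B: The two continuum models part most for acetonitrile: SMD gives a barrier 1.1 kcal/mol lower than the conductor-like model.

A: The charges are IAO charges.

B: The named atoms are N4 and O5 of the charged nitrogen-oxygen unit, the chain carbons C6 and C9, and the hydrogen H9; H9-O5 forms, H9-C9 and C6-N4 break, and C9-C6 rises to a double bond.

A: The named atoms bear about as much charge, whatever its sign, at the transition state as at the reactant end of the path. Take 100 steps computed alike whose named atoms bear about as much charge, signs aside, at the transition state: acetonitrile in the conductor-like model lowers the barrier in 51 of them, leaves it about the same in 33 and raises it in 16; this step is among the 16 with the higher barrier; in SMD acetonitrile raises this step's barrier.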